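`C[C@H](C1CC1)[c:7]1[n:5][s:2][c:8](=O)[o:4]1`

The question is what happens to the barrier and to the transition state of this ring fragmentation when a cyclopropyl group on the side chain is replaced by a trifluoroacetyl group.

Both reactions start from the same five-membered ring, in which C7 is bonded to N5 and O4, N5 to S2, S2 to C8, and C8 back to O4, with a carbonyl oxygen on C8. In both, C7-O4 and S2-C8 break in the same step. C8 leaves with O4 and its carbonyl oxygen as carbon dioxide, while C7, N5 and S2 stay joined as a chain. In both, C7 also carries a side-chain carbon with a methyl group and a hydrogen. The cyclopropyl member runs `C[C@H](C1CC1)[c:7]1[n:5][s:2][c:8](=O)[o:4]1>>C[C@H](C1CC1)[C:7]#[N+:5][S-:2].O=[C:8]=[O:4]`, and the trifluoroacetyl member runs `C[C@@H](C(=O)C(F)(F)F)[c:7]1[n:5][s:2][c:8](=O)[o:4]1>>C[C@@H](C(=O)C(F)(F)F)[C:7]#[N+:5][S-:2].O=[C:8]=[O:4]`. The varied group sits on the carbon next to C7, the atom at which C7-O4 breaks, and on no reacting atom itself.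

Three questions are open. Does the exchange move the barrier, and by how much? Does it alter the balance between the two breaking bonds? Does the charge at C7 differ?

What follows is electronic energy at ωB97M-V/def2-TZVP on geometries from B3LYP-D3(BJ)/def2-SVP in the gas phase wherever nothing else is named, with each barrier counted from the reactant at its lowest located minimum. In the calculation, going from the cyclopropyl member to the trifluoroacetyl member raises the barrier in electronic energy above the reactant at its lowest located minimum at ωB97M-V/def2-TZVP//B3LYP-D3(BJ)/def2-SVP in the gas phase by 3.0 kcal/mol, from 39.0 kcal/mol to 42.0 kcal/mol.

Now the two transition states. The side chain hangs on C7. The bond to ask about next is C7-O4, and then S2-C8. Has one of them moved ahead of the other? Charges are IAO charges and bond orders are Wiberg bond orders in the IAO basis, at B3LYP-D3(BJ)/def2-SVP. At the transition state of the cyclopropyl member, S2-C8 is less advanced than C7-O4. At the transition state of the trifluoroacetyl member, S2-C8 is less advanced than C7-O4.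

Next comes the charge at the ring atom that bears the side chain: the calculation finds 0.30 e on C7 at the transition state of the cyclopropyl member and 0.28 e on C7 at the transition state of the trifluoroacetyl member. Across the rest of the ring, the two members are about the same in the mean share of their change in bond order that the two breaking bonds have made, the charge on S2, the charge on C8, the charge on O4 and the synchronicity, all at the transition state. As for the place of the saddle point along the path, the transition state is late in both members.

The step ends with carbon dioxide and the open chain, and as computed, the reaction energy in electronic energy between the separate, relaxed molecules of the two sides at ωB97M-V/def2-TZVP//B3LYP-D3(BJ)/def2-SVP in the gas phase for the trifluoroacetyl member, 24.5 kcal/mol, is higher than that for the cyclopropyl member, 22.0 kcal/mol. Returning to the barriers, the barrier in electronic energy above the reactant at its lowest located minimum at B3LYP-D3(BJ)/def2-SVP in the gas phase for the cyclopropyl member, 32.5 kcal/mol, is lower than that for the trifluoroacetyl member, 34.6 kcal/mol.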